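Let us start with what stands on the board: `C[C:9](C)=[C:1]=O` and `C[C:4]#[C:5]C#N`. C9 carries two methyl groups and is double-bonded to C1, and C1 carries the oxygen. Along the triple bond, C4 carries a methyl group and C5 carries a cyano group. We call C4 the lighter-group carbon and C5 the heavier-group carbon, after the groups they carry.

Each product as drawn holds a four-membered ring. C1 and C9 of `CC(C)=C=O` must each find a partner in `CC#CC#N`, and there are two ways to pair them. The lighter-group carbon to carbonyl carbon path is drawn `C[C:9](C)=[C:1]=O.C[C:4]#[C:5]C#N>>C[C:9]1(C)[C:1](=O)[C:4](C)=[C:5]1C#N`. Here C1-C4 forms and C9-C5 forms. The heavier-group carbon to carbonyl carbon path is drawn `C[C:9](C)=[C:1]=O.C[C:4]#[C:5]C#N>>C[C:9]1(C)[C:1](=O)[C:5](C#N)=[C:4]1C`. Here C1-C5 forms and C9-C4 forms. In both drawings, C9-C1 drops to a single bond and the triple bond between C4 and C5 becomes a double bond. C9 keeps its two methyl groups in both products, and C1 stays the carbonyl carbon of the ring. What separates the two products is the place of the cyano group: its carbon is joined to C9 in one drawing and to C1 in the other.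

What would one expect from these structures alone? The forecaster reasoned that the alkyne would attack C1 as the electrophilic site of the ketene. It reasoned that the second bond to C9 would trail this attack. It mistakenly thought that the cyano group would make C5 the electron-poor end of the triple bond and C4 the electron-rich end, when in fact the cyano group makes the far carbon, C4, the electron-poor end. The forecaster argued, also mistakenly, that a bond from C4 to C1 would put the developing negative charge on C5 next to the cyano group, whereas such an attack on an electrophile would draw electrons away from C5. By the same mistake, it argued that positive character would sit at C9 between its two methyl groups, though nucleophilic attack at C1 would make C9 enolate-like. From that mistaken picture of the charges, it reasoned that the reverse pairing would leave negative charge on C4 with no stabilizing group. The forecaster expected that the lighter-group path would have the lower barrier, and it guessed a figure for the gap.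

A word on the energies: barriers are counted from the separated molecules; unless something else is named they are given in electronic energy, in the gas phase, at ωB97M-V/def2-TZVP//B3LYP-D3(BJ)/def2-SVP. The blind forecast that the lighter-group carbon to carbonyl carbon path would have the lower barrier holds: the barrier in electronic energy above the separated molecules at ωB97M-V/def2-TZVP//B3LYP-D3(BJ)/def2-SVP in the gas phase on the lighter-group carbon to carbonyl carbon path, 30.0 kcal/mol, is lower than that on the heavier-group carbon to carbonyl carbon path, 31.7 kcal/mol. On the size of the separation, the blind forecast of 4.0 kcal/mol for the gap by which the lighter-group carbon to carbonyl carbon path would lie below the other, both barriers taken in electronic energy above the separated molecules at ωB97M-V/def2-TZVP//B3LYP-D3(BJ)/def2-SVP in the gas phase, came out 2.3 kcal/mol too large. The barrier in electronic energy above the separated molecules at ωB97M-V/def2-TZVP//B3LYP-D3(BJ)/def2-SVP in the gas phase of the lighter-group carbon to carbonyl carbon path lies 1.7 kcal/mol below that of the heavier-group carbon to carbonyl carbon path. The lighter-group carbon to carbonyl carbon path is favoured over the heavier-group carbon to carbonyl carbon path, of the paths computed.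

Now we walk along each path to its transition state. For the terms we use there, by bond order is meant the Wiberg bond order in the IAO basis, by charge the IAO charge, at B3LYP-D3(BJ)/def2-SVP. How far have the new bonds come on the lighter-group path? C1-C4 stands at 50% of its change in bond order at the transition state of the lighter-group carbon to carbonyl carbon path, and C9-C5 stands at 14% of its change in bond order. C1-C4 is further along than C9-C5 at the transition state of the lighter-group carbon to carbonyl carbon path. We ask the same of the heavier-group path. C1-C5 stands at 53% of its change in bond order at the transition state of the heavier-group carbon to carbonyl carbon path, and C9-C4 stands at 20% of its change in bond order. At the transition state of the heavier-group carbon to carbonyl carbon path, C9-C4 is less advanced than C1-C5. The transition state is early in both paths.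

Which atoms carry charge at these two saddle points? On the carbons of the first molecule, the two paths are about the same in the charge on C9 and the charge on C1, all at the transition state. The contrast lies at the two carbons of the second molecule. On the lighter-group path we read a charge of 0.06 e on C4 at the transition state of the lighter-group carbon to carbonyl carbon path and a charge of -0.04 e on C5. On the heavier-group path we read a charge of 0.13 e on C4 at the transition state of the heavier-group carbon to carbonyl carbon path and a charge of -0.08 e on C5. The forecaster's guess of negative charge on C4 in this pairing does not hold.

Past the barriers lie the two products, and for them the reaction energy in electronic energy between the separate, relaxed molecules of the two sides at ωB97M-V/def2-TZVP//B3LYP-D3(BJ)/def2-SVP in the gas phase on the heavier-group carbon to carbonyl carbon path, -45.0 kcal/mol, and that on the lighter-group carbon to carbonyl carbon path, -44.2 kcal/mol, are about the same. To finish, we write a second pair of barriers beside the first: the barrier in electronic energy above the separated molecules at B3LYP-D3(BJ)/def2-SVP in the gas phase on the heavier-group carbon to carbonyl carbon path, 26.4 kcal/mol, is higher than that on the lighter-group carbon to carbonyl carbon path, 21.3 kcal/mol.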